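`CO[C:3](=[CH2:7])[O:5][CH2:9]/[CH:4]=[CH:1]/c1ccc(Cl)cc1`

The bonds at stake are C7-C1 and O5-C9, in the reaction `CO[C:3](=[CH2:7])[O:5][CH2:9]/[CH:4]=[CH:1]/c1ccc(Cl)cc1>>CO[C:3]([CH2:7][C@H:1](c1ccc(Cl)cc1)[CH:4]=[CH2:9])=[O:5]`. C7 is the methylene end of the double bond at C3, which also carries the methoxy group, and C1 is the alkene carbon that bears the chlorophenyl ring. O5 links C3 to C9, and C9 is joined through C4 to C1. C7-C1 forms and O5-C9 breaks. Around them, C3-O5 rises to a double bond, C9-C4 rises to a double bond, C7-C3 drops to a single bond and C4-C1 drops to a single bond. The step drawn here, read from left to right, is a Claisen-type [3,3]-sigmatropic rearrangement of an allyl vinyl or allyl aryl ether, sulfide or amine.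

At the saddle point the reacting atoms form a ring of six atoms, and its shape is a boat. A barrier quoted for that saddle point is open to several readings. From which point on the energy surface is the climb counted? How far does its value move when other methods are applied to the same optimised structures? And what does a continuum medium do to it?

A number needs a convention: here the level is ωB97M-V/def2-TZVP//B3LYP-D3(BJ)/def2-SVP in the gas phase, energies are told in electronic energy and a barrier is measured from the reactant at its lowest located minimum, save where something else is named. For this saddle point the calculation finds a barrier that comes to 25.9 kcal/mol above the reactant at its lowest located minimum, in electronic energy at ωB97M-V/def2-TZVP//B3LYP-D3(BJ)/def2-SVP in the gas phase. The minimum at the reactant end of the path is a starting point of its own. Next to the first value stands a barrier that comes to 23.9 kcal/mol above the minimum at the reactant end of the path, in electronic energy at ωB97M-V/def2-TZVP//B3LYP-D3(BJ)/def2-SVP in the gas phase.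

Now the method, applied to one set of optimised structures. Side by side, the barrier in electronic energy above the reactant at its lowest located minimum in the gas phase, always with the saddle point and the minima on both sides as optimised at B3LYP-D3(BJ)/def2-SVP, comes to 20.4 kcal/mol at B3LYP-D3(BJ)/def2-SVP, 22.3 kcal/mol at B3LYP/6-31G(d), 18.6 kcal/mol at B3LYP-D3(BJ)/def2-TZVP, 26.7 kcal/mol at M06-2X/6-311+G(d,p) and 25.9 kcal/mol at ωB97M-V/def2-TZVP. Each entry can also be read against the method that produced the geometries. Taking three of them in turn, set against B3LYP-D3(BJ)/def2-SVP, B3LYP/6-31G(d)//B3LYP-D3(BJ)/def2-SVP raises the barrier, counted from the reactant at its lowest located minimum, by 1.9 kcal/mol; both barriers are in electronic energy in the gas phase. Then, set against B3LYP-D3(BJ)/def2-SVP, B3LYP-D3(BJ)/def2-TZVP//B3LYP-D3(BJ)/def2-SVP lowers the barrier, counted from the reactant at its lowest located minimum, by 1.8 kcal/mol; both barriers are in electronic energy in the gas phase. Lastly, set against B3LYP-D3(BJ)/def2-SVP, M06-2X/6-311+G(d,p)//B3LYP-D3(BJ)/def2-SVP raises the barrier, counted from the reactant at its lowest located minimum, by 6.3 kcal/mol; both barriers are in electronic energy in the gas phase.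

Continuum media come at the end of the comparison, with acetonitrile treated by two models. Going from the gas phase to a conductor-like polarizable continuum model of acetonitrile at B3LYP-D3(BJ)/def2-SVP, in electronic energy, moves the barrier, counted from the reactant at its lowest located minimum, by 0.5 kcal/mol: the two values count as about the same. Likewise, going from the gas phase to the SMD (solvation model based on density) continuum model of acetonitrile at B3LYP-D3(BJ)/def2-SVP, in electronic energy, moves the barrier, counted from the reactant at its lowest located minimum, by 0.3 kcal/mol: the two values count as about the same. Toluene is treated by the same two kinds of model. Going from the gas phase to a conductor-like polarizable continuum model of toluene at B3LYP-D3(BJ)/def2-SVP, in electronic energy, moves the barrier, counted from the reactant at its lowest located minimum, by 0.3 kcal/mol: the two values count as about the same. Likewise, going from the gas phase to the SMD (solvation model based on density) continuum model of toluene at B3LYP-D3(BJ)/def2-SVP, in electronic energy, moves the barrier, counted from the reactant at its lowest located minimum, by 0.3 kcal/mol: the two values count as about the same.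

What remains is where the step leads, from the allyl ether to the ester `C=C[C@H](CC(=O)OC)c1ccc(Cl)cc1`. The step shows a reaction energy that comes to -30.7 kcal/mol between the minima at the two ends of the path, in electronic energy at B3LYP-D3(BJ)/def2-SVP in the gas phase. The step carries a reaction energy that comes to -33.3 kcal/mol between the minima at the two ends of the path, in electronic energy at ωB97M-V/def2-TZVP//B3LYP-D3(BJ)/def2-SVP in the gas phase.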